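`C/[N+:2]([CH2-:6])=[CH:9]\[C:5](C)=O.CO[C:3]#[C:8]C`

Student: What changes in this ring closure when the group on C9 is an acetyl group in one reaction and a vinyl group in the other?

Tutor: Begin with what the drawings show. The acetyl member is `C/[N+:2]([CH2-:6])=[CH:9]\[C:5](C)=O.CO[C:3]#[C:8]C>>CO[C:3]1=[C:8](C)[CH2:6][N:2](C)[C@H:9]1[C:5](C)=O` and the vinyl member is `C=C/[CH:9]=[N+:2](\C)[CH2-:6].CO[C:3]#[C:8]C>>C=C[C@H:9]1[N:2](C)[CH2:6][C:8](C)=[C:3]1OC`. In both, the alkyne carries a methoxy group on C3 and a methyl group on C8, while the ylide has a methyl group on N2 and a methylene end at C6. Two bonds form, C9-C3 and C6-C8, and they close a ring of five atoms: C9, C3, C8, C6 and N2. The one change sits directly on C9, an atom that gains a bond.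

The forecaster reasoned that the methoxy group would push electron density into the triple bond, so that the alkyne would act mainly as the donor and the ylide as the acceptor. It expected the barrier to depend on the height of the ylide's empty orbital and on the ease with which C9 would take up electron density. The acetyl group should pull that orbital down and should stabilize the partial negative charge at C9. The vinyl group was thought to extend the conjugation yet to offer the incoming donor no polar stabilization. The forecaster concluded that the acetyl member should have the lower barrier, and that the gap should favor it by a definite amount.

Energies are given in electronic energy at ωB97M-V/def2-TZVP//B3LYP-D3(BJ)/def2-SVP in the gas phase and a barrier is counted from the separated molecules, unless something else is named. On the order of the pair, the blind forecast that the acetyl member would have the lower barrier does not hold: the barrier in electronic energy above the separated molecules at ωB97M-V/def2-TZVP//B3LYP-D3(BJ)/def2-SVP in the gas phase for the vinyl member, 2.6 kcal/mol, is lower than that for the acetyl member, 5.5 kcal/mol. The blind forecast of 3.0 kcal/mol for the gap by which the acetyl member would lie below the other, both barriers taken in electronic energy above the separated molecules at ωB97M-V/def2-TZVP//B3LYP-D3(BJ)/def2-SVP in the gas phase, came out 5.9 kcal/mol too large. In the calculation, the barrier in electronic energy above the separated molecules at ωB97M-V/def2-TZVP//B3LYP-D3(BJ)/def2-SVP in the gas phase of the acetyl member lies 2.9 kcal/mol above that of the vinyl member.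

Now look inside each transition state. The bond orders are of Wiberg's kind, in the IAO basis and the charges are IAO charges, at B3LYP-D3(BJ)/def2-SVP. The varied group stands on C9. The next bond to ask about is C9-C3, the one that C9 takes on. C9-C3 at the transition state of the vinyl member, 2.46 Å, is longer than that bond at the transition state of the acetyl member, 2.40 Å. Across the ring, C6-C8 at the transition state of the vinyl member, 2.50 Å, is longer than that bond at the transition state of the acetyl member, 2.43 Å. Within each member, the two new bonds can be set against each other as well. At the transition state of the vinyl member, C6-C8 and C9-C3 are about equally far along, and at the transition state of the acetyl member, C6-C8 and C9-C3 are about equally far along. And where on the path do these saddle points stand? The transition state is early in both members.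

Where does each step end? The products carry the closed ring of five atoms. Across the whole step, the reaction energy in electronic energy between the separate, relaxed molecules of the two sides at ωB97M-V/def2-TZVP//B3LYP-D3(BJ)/def2-SVP in the gas phase for the acetyl member, -83.1 kcal/mol, is higher than that for the vinyl member, -90.4 kcal/mol.

Return now to the transition states and read the charges on the reacting carbons. The two members are about the same in the charge on C3 and the charge on C8, all at the transition state. The contrast lies at the two ends of the ylide. At the carbon that holds the varied group, the charge on C9 at the transition state of the vinyl member, -0.13 e, is more positive than that at the transition state of the acetyl member, -0.19 e. At the methylene end, the charge on C6 at the transition state of the vinyl member, -0.28 e, is more negative than that at the transition state of the acetyl member, -0.22 e.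

Does the charge on C6 at the transition state go along with the barrier in this pair?

In this pair the lower barrier in electronic energy above the separated molecules at ωB97M-V/def2-TZVP//B3LYP-D3(BJ)/def2-SVP in the gas phase goes with the more negative charge on C6 at the transition state.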